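A: How high is the barrier for this step?

B: Start with the drawing of the rhodium complex. `[RhH2+:3]<-1<-2(<-[CH:6](C[C@]3(C(=O)c4c(cc(OCC(=O)O)c(Cl)c4Cl)C3)C)=[CH2:4]2)(<-[P:2](CC[P:1]1(C)C)(C)C)<-[OH]C>>[RhH+:3]<-1(<-[OH]C)([C@H:6]([CH3:4])C[C@]2(C(=O)c3c(c(Cl)c(cc3C2)OCC(=O)O)Cl)C)<-[P:2](CC[P:1]1(C)C)(C)C`

A: What sits on the metal?

B: At the start Rh3 holds bis(dimethylphosphino)ethane and methanol. Arrows mark atoms through which ligands lend electrons to the metal, and arrows from neighbouring carbons stand for one side-on hold. The diphosphine closes a five-membered ring with Rh3 through P1 and P2, and methyl groups sit on both phosphorus atoms. Rh3 also carries H3 and an unnamed hydrogen, and C6 and C4 form its terminal alkene. From C6 a methylene leads to a quaternary carbon bearing a methyl group. That carbon lies in a five-membered ketone ring fused to a benzene ring, which carries chlorine atoms and an oxyacetic acid chain.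

A: Where do the numbers come from?

B: Both energies and geometries rest on OrbMol v2 (a neural network potential). The whole carries one positive charge overall, and the counterion was left out.

A: What happens in the step?

B: The step is a hydride shift from a cationic rhodium dihydride to the end carbon of a bound alkene. C4-H3 forms while Rh3-H3 and Rh3-C4 turn into an agostic contact. The alkene starts lined up with the bond from Rh3 to H3, so no turn is in the barrier. In the end drawing, C4 is a methyl carbon and C6 is bonded to Rh3.

B: A forecaster went first, given the structures, the kind of step and a remark on the starting form, and no number. It judged the Rh3-H3 bond weak and its hydrogen mobile, with strongly donating phosphines on the metal and a hydride opposite one of them, while the positive charge made the alkene a good acceptor. With little reorganisation needed, it pictured H3 sliding onto C4 while C6 stayed on rhodium, and it reasoned that hydrogen's nondirectional orbital let it bond to both centres at the saddle point, which pointed to a small barrier. It saw crowding between the new secondary alkyl and the phosphine methyl groups as a mild penalty, with the quaternary centre a carbon away and the chain free to turn outward. It weighed strong carbon-hydrogen and metal-carbon sigma bonds against a weak alkene donation and a metal-hydrogen bond and called the step downhill, though the open site on the product was only partly repaid by a possible agostic contact. A low barrier and a downhill course led it to place the saddle point early, with Rh3-H3 only partly stretched.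

A: What did the calculation give?

B: OrbMol v2 imitates ωB97M-V/def2-TZVPD; a small network taught at this level on similar steps corrected the electronic energies. The electronic energies hold no zero-point energy, and a hydrogen moves in this step. Energies are gas-phase electronic energy, measured from the starting form. The computation gives a 5.6 kcal/mol barrier. The barrier comes from one initial conformer. The forecast of 6.0 kcal/mol for the barrier proved 0.4 kcal/mol too high.

A: Where does the step end on that scale?

B: The second minimum sits 1.2 kcal/mol above the first. For end minus start the forecast came to -9.0 kcal/mol, 10.2 kcal/mol too low.

A: How far had Rh3-H3 stretched at the saddle point?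

B: Rh3-H3 stands at 1.63 Å in the transition structure, against 1.58 Å in the reactant form and 1.84 Å in the product form. On Rh3-H3 at the saddle the forecaster offered 1.72 Å, which is 0.09 Å too long.

A: What do the other bonds do?

B: Rh3-C4 is 2.27 Å in the reactant form, 2.24 Å at the saddle and 2.31 Å in the product form. C6-C4 passes from 1.37 Å in the reactant form to 1.42 Å at the saddle and to 1.50 Å in the product form. Rh3-C6 is 2.14 Å in the transition state and 2.06 Å in the product form. In the reactant form Rh3-P1 is 2.38 Å, at the transition state 2.32 Å, in the product form 2.24 Å. In the reactant form Rh3-P2 is 2.25 Å, at the transition state 2.30 Å, in the product form 2.35 Å.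

A: What holds H3 in the product form?

B: At the end H3 and C4 are held by Rh3 in an agostic contact, which the drawing omits. In the product form C4-H3 measures 1.19 Å. No length is given for C4-H3 at the saddle, where the method is less sure. Forms with the ligands rearranged were not computed. The remaining steps of the cycle were not computed.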